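The bonds to be made and broken stand with their reacting atoms labelled in `C/[C:5](=[N:2]/[NH:8]N)[CH:1](C)C>>C[CH2:1]C.C[C-:5]=[N+:2]=[N:8]N`. A carbon-hydrogen bond forms, a carbon-carbon bond breaks, a hydrogen-nitrogen bond breaks and a nitrogen-nitrogen single bond becomes a double bond: this pattern the step shares with the other members of its class, steps that start from one molecule, all from a public data set, all recomputed at one level. For the class it counts which bonds change and which of them share an atom, nothing else in the molecule; no member has more than 10 non-hydrogen atoms.

C1-H8 is the one bond made, while C1-C5 and N8-H8 are the two bonds broken. The reactant `C/[C:5](=[N:2]/[NH:8]N)[CH:1](C)C` is a neutral open chain of eight non-hydrogen atoms, five of them carbon and three of them nitrogen. C5 bears a methyl group and an isopropyl group, and C1 is the central carbon of that isopropyl group, with two methyl groups and one hydrogen of its own. A double bond joins C5 to N2. N2 is singly bonded to N8, and N8 bears H8 and a terminal amino group, which gives three nitrogen atoms in a row. C1 and H8 stand at opposite ends of the connected path C1, C5, N2, N8, H8, and the new bond joins those two ends. The molecule is cut in two at C1-C5, and N8-N2 rises to a double bond. One product is propane, `C[CH2:1]C`, in which C1 now bears the former H8 in the place of C5. The other product is `C[C-:5]=[N+:2]=[N:8]N`, in which C5 bears a formal negative charge, N2 bears a formal positive charge between two double bonds, and N8 has no hydrogen left.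

B3LYP-D3(BJ)/def2-SVP for energies, geometries and harmonic frequencies alike, an ideal gas at 298.15 K and 1 atm; in this class one molecule passes through the saddle point, and barriers count from the minimum at the reactant end of the path. Three terms lead from the electronic barrier to the free energy of activation: zero-point energy, thermal enthalpy, and minus the temperature times the entropy, each as a change. This step's barrier goes from 78.1 kcal/mol in electronic energy to 70.8 kcal/mol in free energy: by -7.3 kcal/mol. A lone molecule gives up neither its translation nor much of its rotation on the way up, so the entropy term stays small: -1.7 kcal/mol. -5.5 kcal/mol is the median correction over 51 of the class's steps, and -6.5 kcal/mol to -4.6 kcal/mol holds four in five of them; the step told here lies under that range. An estimate for a further step of the class: its electronic barrier with 5.5 kcal/mol taken off, give or take 1.0 kcal/mol; at least four counted steps in five bear that out. On this step the rule predicts 72.6 kcal/mol, the calculation finds 70.8 kcal/mol, 1.8 kcal/mol away, outside the margin. On the same geometries the more reliable ωB97M-V/def2-TZVP gives this step an electronic barrier of 85.3 kcal/mol.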